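A: The forecaster could see the two drawn structures, the list of bonds that change, the level and the medium. It could see no number of the calculation: no distance, no bond order, no energy.

B: Then read me the structures.

A: The reactant is `CN1[C@H]2[C@@H]1[CH2:5]/[C:4]2=[N:1]\[H]`, the product `CN1[C@H]([C:4]#[N:1])[C@@H]1[CH3:5]`. In the reactant a four-membered ring shares two carbon atoms with an aziridine whose nitrogen bears a methyl group. C4 is a ring atom and holds the imine nitrogen N1 outside the ring, and N1 bears H1. C5 is the methylene group of the four-membered ring, bonded to C4.

B: And the changes?

A: C5-C4 breaks. N1-H1 breaks. C5-H1 forms. In the product C5 is a methyl group on one aziridine carbon, and C4 with N1 is a cyano group on the other. The reacting atoms N1, H1, C5 and C4 form a ring of four atoms at the transition state.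

B: How did the forecaster argue toward a barrier?

A: The forecaster reasoned that a hydrogen transfer within four centres is cramped and should cost a good deal. It expected two things to bring the cost down. The opening of the small fused ring should give relief that would be felt as the ring bond lengthens. The forecaster thought that the new cyano group would be a stabilised unit, and that the lone pair on nitrogen would be well placed to build the new pi bond.

B: And the position of the transition state?

A: The forecaster judged that the product would be the more stable side, so the transition state should not be late. It reasoned that the hydrogen would have to sit roughly between nitrogen and carbon, so it expected a central transition state. The hydrogen was expected somewhat closer to N1 than to C5.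

B: What is the geometry, then?

A: In the reactant the calculation gives a C5-C4 distance of 1.54 Å in the reactant as the data set optimised it and an N1-H1 distance of 1.02 Å. The saddle point shows C5-C4 at 2.04 Å and N1-H1 at 1.30 Å and C5-H1 at 1.71 Å at the transition state. The product has a C5-H1 distance of 1.09 Å in the product as the data set optimised it. The saddle point carries a single imaginary frequency of 2157i cm-1.

B: Distances alone say nothing about shares of change. What do you count in?

A: A word on the scheme: bond orders are Wiberg bond orders in the IAO basis and charges are IAO charges, at B3LYP-D3(BJ)/def2-SVP on the data set's geometries. On the two breaking bonds: C5-C4 stands at 66% of its change in bond order at the transition state, and N1-H1 stands at 67% of its change in bond order. On the new bond: C5-H1 stands at 15% of its change in bond order.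

B: So how does the new bond stand against the ring bond?

A: At the transition state, C5-C4 is further along than C5-H1. At the transition state, C5-H1 is less advanced than N1-H1. For the whole set, on average the three forming and breaking bonds stand at 50% of their change in bond order at the transition state.

B: Where does the charge sit on C5 and H1?

A: The calculation gives a charge of -0.30 e on C5 in the reactant as the data set optimised it and a charge of 0.24 e on H1. At the saddle point it gives a charge of -0.50 e on C5 at the transition state and a charge of 0.37 e on H1.

B: Now the energies. Under which convention?

A: The convention is this: unless something else is named, an energy here is an electronic energy with zero-point energy at ωB97X-D3/def2-TZVP in the gas phase, and a barrier is counted from the reactant as the data set optimised it. The data set of Grambow, Pattanaik and Green gives the geometries and the energies at ωB97X-D3/def2-TZVP; ours, on these geometries, are the bond orders, the charges and any energy named at B3LYP-D3(BJ)/def2-SVP; for the saddle point the set checked that the motion of the imaginary mode fits the bonds that change, and it reports no path followed down from it. The data set lists this step in the opposite direction: the side told here as the reactant is the one that it lists as the product, and the barrier told here is counted from the data set's own energies of the saddle point and of that side.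

B: How high is the barrier?

A: The calculation gives a barrier in electronic energy with zero-point energy at ωB97X-D3/def2-TZVP in the gas phase (above the reactant as the data set optimised it) that comes to 78.6 kcal/mol. For the two sides it gives a reaction energy of -25.8 kcal/mol in electronic energy with zero-point energy at ωB97X-D3/def2-TZVP in the gas phase (between the two sides as the data set optimised them). The way back has a reverse barrier in electronic energy with zero-point energy at ωB97X-D3/def2-TZVP in the gas phase (above the product as the data set optimised it) that comes to 104.4 kcal/mol.

B: Then item by item. The barrier?

A: On the barrier: the blind forecast of 38.0 kcal/mol for the barrier in electronic energy with zero-point energy at ωB97X-D3/def2-TZVP in the gas phase (above the reactant as the data set optimised it) was 40.6 kcal/mol too low.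

B: The position?

A: On the position of the saddle point: the blind forecast that the transition state would be central holds: the saddle point is central.

B: And the two bonds to hydrogen?

A: On the breaking one: the blind forecast of 1.30 Å for N1-H1 at the transition state was exactly right, which counts as a hit. On the forming one: the forecast of 1.45 Å for C5-H1 was 0.26 Å too short.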